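A: On seeing the structures, the forecaster thought of a shift of one carbon from oxygen to nitrogen. Here is the step as drawn: `C=C1C(N)=[CH:5][O:8][NH:1]1>>C=C1C(N)=[CH:5][N@H+:1]1[O-:8]`.

B: Let me read it off. The reactant `C=C1NOC=C1N` is a five-membered ring in which the nitrogen and the oxygen are neighbours. The product `C=C1C(N)=C[N@H+]1[O-]` is a four-membered ring. What changes?

A: Two bonds. N1-C5 forms and C5-O8 breaks. The bond between N1 and O8 is drawn on both sides, so O8 ends up outside the ring, attached to N1 alone. As drawn, N1 then carries a formal positive charge and O8 a formal negative one.

B: And what did the forecaster make of that product?

A: The forecaster judged it costly. It reasoned that a small ring with an exocyclic methylene and a double bond inside would be high in energy, and that the separated charges would find no stabilisation without a surrounding medium. The forecaster argued that the amino group next to C5 could help somewhat, but it thought that this help would not offset the cost.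

B: From there to the transition state?

A: The forecaster pictured C5 bridging between O8 and N1 across the bond that joins them. It reasoned that a step with so costly a product should have a transition state close to that product, so it expected a late one. The forecaster inferred that the breaking bond would then be stretched beyond bonding distance, and that the forming bond would already be somewhat the closer of the two contacts. The barrier was expected to be high.

B: Then the geometry comes next. Where is C5 at the saddle point?

A: Take the forming bond. The optimised product has an N1-C5 distance of 1.51 Å at the product end of the path. The optimised saddle point has an N1-C5 distance of 1.61 Å at the transition state. The forecast of 1.85 Å for N1-C5 is 0.24 Å longer than the calculated value.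

B: And the bond to oxygen?

A: It starts from a C5-O8 distance of 1.36 Å at the reactant end of the path, and the saddle point keeps a C5-O8 distance of 1.49 Å at the transition state. For this second length, the forecast of 1.95 Å for C5-O8 is 0.46 Å longer than the calculated value. The guess that the forming bond would be the closer of the two contacts does not hold: at the saddle point the breaking bond is the shorter.

B: Lengths are one measure. How far have the bonds come electronically?

A: A convention to begin with: by bond order is meant the Wiberg bond order in the IAO basis, by charge the IAO charge, at B3LYP-D3(BJ)/def2-SVP. The calculation finds an N1-C5 bond order of 0.62 at the transition state and a C5-O8 bond order of 0.76. Counted as progress, N1-C5 has covered 68% of the way to its product bond order, while C5-O8 has covered 33% of the way to its product bond order.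

B: What does the average say?

A: The two forming and breaking bonds have made 51% of their change in bond order on average. On the place of the saddle point along the path, the blind forecast that the transition state would be late does not hold: this is a central transition state.

B: Does the path have a pause between the two events?

A: Along the path the bonds change in one stage, and along the path N1-C5 changes before C5-O8. The saddle point itself is marked by a single imaginary frequency of 657i cm-1, and N1-C5 makes up 89% of the stretching of the two forming and breaking bonds in the imaginary mode.

B: What about the charges on the three atoms?

A: Oxygen goes from a charge of -0.23 e on O8 at the reactant end of the path to a charge of -0.36 e on O8 at the transition state. Nitrogen goes from a charge of -0.17 e on N1 at the reactant end of the path to a charge of -0.06 e on N1 at the transition state. The migrating carbon goes from a charge of 0.04 e on C5 at the reactant end of the path to a charge of 0.17 e on C5 at the transition state.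

B: Now the energies. Under which convention?

A: Throughout, energies are given in electronic energy at ωB97M-V/def2-TZVP//B3LYP-D3(BJ)/def2-SVP in the gas phase, unless something else is named, and a barrier is counted from the minimum at the reactant end of the path. The product end of the path comes with a reaction energy of 44.5 kcal/mol in electronic energy between the minima at the two ends of the path at ωB97M-V/def2-TZVP//B3LYP-D3(BJ)/def2-SVP in the gas phase.

B: And the height of the saddle point? Is there a second functional to check it?

A: Two others. The functional of the geometries yields a barrier of 90.1 kcal/mol in electronic energy above the minimum at the reactant end of the path at B3LYP-D3(BJ)/def2-SVP in the gas phase. A single-point check provides a barrier of 87.7 kcal/mol in electronic energy above the minimum at the reactant end of the path at M06-2X/def2-TZVP//B3LYP-D3(BJ)/def2-SVP in the gas phase. The reference value is a barrier of 87.6 kcal/mol in electronic energy above the minimum at the reactant end of the path at ωB97M-V/def2-TZVP//B3LYP-D3(BJ)/def2-SVP in the gas phase.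

B: How does that stand against the estimate made from the structures alone?

A: The blind forecast of 52.0 kcal/mol for the barrier in electronic energy above the minimum at the reactant end of the path at ωB97M-V/def2-TZVP//B3LYP-D3(BJ)/def2-SVP in the gas phase lies 35.6 kcal/mol under the calculated value.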